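Here is the step as drawn: `C(c1c2cc(OC)ccc2n(c1C)C(=O)c1ccc(cc1)Cl)c1nonc1[O-:6].[Br:4][CH2:8]C=C>>c1c(Cl)ccc(c1)C(=O)n1c(c(Cc2c(non2)[O:6][CH2:8]C=C)c2c1ccc(c2)OC)C.[Br-:4]`. I read the left side. O6 carries the negative charge. It sits on a carbon of a five-membered ring built from two nitrogens, one oxygen and two carbons. The other ring carbon bears a methylene that links to the rest of the substrate. C8 is a methylene. It bears Br4 and a vinyl group. On the right side O6 and C8 are bonded, and the bromide stands alone with its negative charge. O6-C8 forms. C8-Br4 breaks. The drawing shows a halide displacement at carbon by an aryloxide. Now my questions. How high is the barrier of this step? Which kind of energy do I quote it in? From which zero do I count it? I need a convention: counting starts at the separated molecules, in gas-phase electronic energy, unless noted. A neural network potential named OrbMol v2 produced coordinates and energies. I begin with the bare kind of energy. This step has a barrier of 2.9 kcal/mol, in electronic energy, above the isolated molecules. Next comes free energy, with low modes after Grimme. In that treatment each vibration's entropy lies between that of a harmonic oscillator and that of a free rotor, the softer vibration standing closer to the rotor, while zero-point energy and enthalpy stay harmonic. On that footing the same saddle point shows a barrier of 16.5 kcal/mol, in free energy (low modes after Grimme, 298 K, 1 atm), above the separate molecules. On the scale of free energy, the barrier counted from the separate molecules lies 13.6 kcal/mol above its value in electronic energy. Now the zero. Up to here I have counted from the two molecules apart. What happens to the number when the two partners are counted as one bound pair? Here this step has a barrier of 15.5 kcal/mol, in electronic energy, above the complex of both partners. From the complex of the two partners the electronic barrier is 12.6 kcal/mol higher than from the separated molecules. Beside it stands a barrier of 15.8 kcal/mol, in free energy, above the complex of the two partners. The path started from one starting conformer. The potential stands in for ωB97M-V/def2-TZVPD.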